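The bonds that change come first, and this is the step: `[Pd:1](<-[C:4]1N(c2c(cccc2C(C)C)C(C)C)C=CN1c1c(C(C)C)cccc1C(C)C)([CH2:2][CH2:6]c1cncc(Cl)c1NNC(=O)CCCCc1ccccc1)[Br:5]>>[PdH:1]<-1(<-[C:4]2N(c3c(C(C)C)cccc3C(C)C)C=CN2c2c(C(C)C)cccc2C(C)C)(<-[CH2:2]=[CH:6]1c1c(c(Cl)cnc1)NNC(CCCCc1ccccc1)=O)[Br:5]`. By the drawing, Pd1-H6 forms, and C6-H6 breaks; C6 joins Pd1 as part of the bound alkene. Arrows in the drawing mark atoms through which ligands lend electrons to the metal, and arrows from neighbouring carbons stand together for one side-on hold. A neural network potential named OrbMol v2 provided both energies and geometries. At the start Pd1 holds a bis(diisopropylphenyl) imidazolylidene carbene and bromide. What happens here is the loss of a beta hydrogen from a palladium alkyl to the metal. C2 is a methylene joined to Pd1 and to C6, and C6 carries a pyridine ring. That ring holds a chlorine and a hydrazide chain on neighbouring carbons, and the chain runs through a carbonyl and a run of methylene groups to a phenyl ring. The pyridine ring, its chlorine and the hydrazide chain keep the same connections through the step, and the carbene and Br5 stay on Pd1. At the start H6 and C6 are held by Pd1 in an agostic contact that is not drawn. On Pd1, C2 lies opposite C4 at the start and the former H6 opposite Br5 at the end; rearranged forms were not computed.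

The forecaster saw the kind of step, the drawing and a short note on the start, and no number. The forecaster reasoned that the start was already primed, with the C6-H6 bond stretched and aligned on an electrophilic palladium, so that only a twist of the ring and a shift of H6 toward the metal were needed and the barrier should be small. The diisopropylphenyl wings crowded the metal and slightly penalised rotation without blocking the path, the forecaster judged, and the donating bromide softened the metal's demand, which kept the agostic hold moderate. The electron-poor chloropyridyl ring on C6 seemed to offer a small stabilisation by conjugating with the forming alkene. At the end, hydride opposite bromide looked a comfortable pairing, but the alkene opposite the strongly donating carbene looked weakly held. Trading a carbon-hydrogen and a palladium-carbon bond for a palladium-hydride bond and an alkene bond therefore seemed slightly uphill. With the end above the start, the forecaster placed the saddle late along the hydrogen transfer, with Pd1-H6 almost a full hydride bond and C6-H6 substantially broken.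

The calculation then gave these distances along the path. The moving hydrogen comes first. At the outset C6-H6 is 1.22 Å, at the top 1.63 Å, and the guess of 1.55 Å for C6-H6 in the transition structure came out 0.08 Å too short. Pd1-H6 moves from 1.55 Å at the top to 1.53 Å at the finish, and the guess for Pd1-H6 in the transition structure, 1.57 Å, turned out 0.02 Å too long. The other contacts follow. Pd1-C6 passes from 2.28 Å at the outset to 2.25 Å at the top. Pd1-C2 is 2.02 Å at the outset, 2.13 Å at the top and 2.27 Å at the finish, and C2-C6 measures 1.40 Å at the top, against 1.48 Å at the outset and 1.36 Å at the finish. Pd1-C4 moves from 2.09 Å at the outset to 2.05 Å at the top and to 1.99 Å at the finish, and Pd1-Br5 runs from 2.45 Å through 2.50 Å at the top to 2.54 Å.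

Energies come next. OrbMol v2 aims to copy ωB97M-V/def2-TZVPD; a small network trained at this level on like steps corrected its electronic energies. Electronic energies hold no zero-point energy, while a hydrogen moves in this step. The zero is the starting minimum, in gas-phase electronic energy. The step crosses an activation barrier of 1.8 kcal/mol. A single initial conformer lies behind the barrier. On the barrier the forecaster gave 6.0 kcal/mol, which is 4.2 kcal/mol too high. The step ends 1.7 kcal/mol below its start, and the guess for the end minus the start, 3.0 kcal/mol, ended up 4.7 kcal/mol too high. In one direction, forward or back, the barrier is near the error of the method. Only this one step of the cycle was calculated.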